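`O=[C:3]=[CH:2]F.FC=[C:9]=[O:7]`

Reading the drawing: C2 carries a fluorine and a hydrogen beside the ketene carbon C3, and C9 has a fluorine-bearing carbon double-bonded to it, with its own oxygen O7 on the opposite side: `O=[C:3]=[CH:2]F.FC=[C:9]=[O:7]>>O=[C:3]1[C@@H:2](F)/[C:9](=C\F)[O:7]1`. As drawn, from left to right, this step is a [2+2] cycloaddition of two ketenes to a 4-alkylidene beta-lactone (the diketene type). The left side is one compound twice, fluoroketene, with different atoms labelled in each copy: `O=[C:3]=[CH:2]F` reacts through C2 and C3, and `FC=[C:9]=[O:7]` reacts through C9 and O7. The right side is one molecule, `O=[C:3]1[C@@H:2](F)/[C:9](=C\F)[O:7]1`, with a four-membered ring made of C3, C2, C9 and O7. Two bonds form: the new bond C2-C9 joins the two former ketene units carbon to carbon, and the new bond C3-O7 joins them carbon to oxygen. C2-C3 drops to a single bond. C9-O7 drops to a single bond. No bond is lost outright as drawn. On the product side C2 is drawn as a stereocentre, and the double bond at C9 lies outside the ring, its geometry specified. A reaction energy here is the product side's energy less the reactant side's, taken between the separate, relaxed molecules of the two sides; a single level serves throughout, B3LYP-D3(BJ)/def2-SVP in the gas phase, for geometries and harmonic frequencies too; the class is one in which two molecules become one. This step has an electronic reaction energy of -49.2 kcal/mol; with zero-point energy it stands at -44.5 kcal/mol: a correction of +4.7 kcal/mol. Every vibration keeps some energy even at absolute zero, its zero-point energy; one molecule made from two has more vibrations than the two had together. Over 22,029 computed steps of every class in which two molecules become one (up to 28 non-hydrogen atoms), the median correction is +4.5 kcal/mol, four in five from +3.4 kcal/mol to +5.6 kcal/mol; where no class is known, add 4.5 kcal/mol to the electronic reaction energy and keep a margin of 1.1 kcal/mol. That count is mostly of cycloadditions, though, and a whole class of any kind can lie outside its margin. The 134 steps counted for this class have their median correction at +4.1 kcal/mol, and four in five of the corrections lie between +3.8 kcal/mol and +4.7 kcal/mol; the step told here stands at the upper end of that range. On a further step of the class the estimate of the reaction energy with zero-point energy is its electronic reaction energy plus 4.1 kcal/mol, give or take 0.6 kcal/mol, that range's farthest reach from its median; the margins told here describe the correction's spread, not the reaction energy's accuracy. For this step the coarser estimate is -44.7 kcal/mol, the computed value -44.5 kcal/mol: 0.2 kcal/mol away, inside the coarser rule's margin of 1.1 kcal/mol. By the class's median, -49.2 kcal/mol plus 4.1 kcal/mol, the estimate for this step is -45.1 kcal/mol: a gap of 0.6 kcal/mol to the computed -44.5 kcal/mol, inside the class's margin of 0.6 kcal/mol; of the two the rule by the count of molecules lands nearer.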